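The reaction as drawn for the fluoro member is `C[C:9](=[CH2:4])[C:7](F)=[CH2:6].FC[CH:8]=[O:5]>>C[C:9]1=[C:7](F)[CH2:6][O:5][C@H:8](CF)[CH2:4]1`. The diene `[CH2:4]=[C:9](C)[C:7](=[CH2:6])F` carries fluorine on C7 and a methyl group on C9. Its terminal methylene carbons, C4 and C6, are the ends that react. The aldehyde brings C8 and O5, and two bonds form: C4-C8 and C6-O5.

What changes between the two reactions? The fluoro member starts from the aldehyde `[O:5]=[CH:8]CF`, and the 3-chlorophenyl member starts from `[O:5]=[CH:8]Cc1cccc(Cl)c1`. The varied group stands on the carbon next to C8, and that carbon itself forms no new bond.

What should this group do? The forecaster reasoned that a fluorine on that carbon would pull electron density directly out of C8 and make it a better electrophile. The forecaster expected the aryl group to withdraw much less by induction, and it thought that the ring could offer attractive contacts with the diene. The forecaster concluded that the activation by fluorine would outweigh those contacts and that the fluoro member would have the lower barrier. The forecaster also guessed a size for that gap.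

Unless something else is named, an energy here is an electronic energy at ωB97M-V/def2-TZVP on geometries from B3LYP-D3(BJ)/def2-SVP in the gas phase and a barrier is counted from the separated molecules. For the two members, the blind forecast that the fluoro member would have the lower barrier holds: the barrier in electronic energy above the separated molecules at ωB97M-V/def2-TZVP//B3LYP-D3(BJ)/def2-SVP in the gas phase for the fluoro member, 23.9 kcal/mol, is lower than that for the 3-chlorophenyl member, 27.0 kcal/mol. The blind forecast of 1.5 kcal/mol for the gap by which the fluoro member would lie below the other, both barriers taken in electronic energy above the separated molecules at ωB97M-V/def2-TZVP//B3LYP-D3(BJ)/def2-SVP in the gas phase, came out 1.6 kcal/mol too small, which counts as a hit. Across the pair, the barrier in electronic energy above the separated molecules at ωB97M-V/def2-TZVP//B3LYP-D3(BJ)/def2-SVP in the gas phase of the 3-chlorophenyl member lies 3.1 kcal/mol above that of the fluoro member.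

What do the two transition states look like? The bond orders are of Wiberg's kind, in the IAO basis, at B3LYP-D3(BJ)/def2-SVP. The varied group stands next to C8, and the bond to ask about now is C4-C8, the new bond at that carbon. The fluoro member shows C4-C8 at 1.97 Å and C6-O5 at 2.14 Å at the transition state of the fluoro member, and the 3-chlorophenyl member shows C4-C8 at 1.96 Å and C6-O5 at 2.10 Å at the transition state of the 3-chlorophenyl member. The two members are about the same in the C4-C8 distance, the share of its change in bond order that C4-C8 has made and the share of its change in bond order that C6-O5 has made, all at the transition state.

What about the oxygen end of the forming ring? There, C6-O5 at the transition state of the fluoro member, 2.14 Å, is longer than that bond at the transition state of the 3-chlorophenyl member, 2.10 Å.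

How do the two new bonds stand against each other within each member? C4-C8 is further along than C6-O5 at the transition state of the fluoro member, and C4-C8 is further along than C6-O5 at the transition state of the 3-chlorophenyl member. As for the position along the path, the transition state is central in both members.

Where does the step end? The reaction energy in electronic energy between the separate, relaxed molecules of the two sides at ωB97M-V/def2-TZVP//B3LYP-D3(BJ)/def2-SVP in the gas phase for the fluoro member, -29.1 kcal/mol, is lower than that for the 3-chlorophenyl member, -28.0 kcal/mol.

How high do the two barriers stand with a second functional? The barrier in electronic energy above the separated molecules at B3LYP-D3(BJ)/def2-SVP in the gas phase for the 3-chlorophenyl member, 20.7 kcal/mol, is higher than that for the fluoro member, 16.7 kcal/mol.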